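`C[c:8]1[n:9][n:11][cH:10][n:1][n:2]1.C1CC([CH:4]=[CH2:7])C1>>C[C@@:8]12[N:9]=[N:11][C@@H:10]([N:1]=[N:2]1)[CH2:7][C@H:4]2C1CCC1`

`C[c:8]1[n:9][n:11][cH:10][n:1][n:2]1.[CH2:4]=[CH2:7]>>C[C@@:8]12[N:9]=[N:11][C@@H:10]([N:1]=[N:2]1)[CH2:7][CH2:4]2`

One class holds both reactions shown: taken from left to right as drawn, either one is a Diels-Alder reaction of an azine with an alkene or allene.

The single change between the two reactions sits at C4: in the cyclobutyl member this alkene carbon bears a cyclobutyl group, and in the hydrogen member it bears a hydrogen atom. On the left-hand side of each reaction stand two molecules: a six-membered ring of four nitrogen and two carbon atoms with a methyl group on C8, and an alkene with the double bond C4-C7, which is vinylcyclobutane in the cyclobutyl member and ethene in the hydrogen member. On the right-hand side of each stands one bicyclic molecule, in which C8 and C10 are joined by three bridges of two atoms each: N9 and N11, N2 and N1, C4 and C7. In both members two bonds form, C8-C4 and C10-C7. C4-C7 drops to a single bond. C8-N9, C8-N2, N11-C10 and N1-C10 each drop to a single bond. N9-N11 and N2-N1 each rise to a double bond. No pair of atoms bonded on the left-hand side is parted on the right-hand side. The changed group stands directly on C4 on both sides, and C4 is an atom whose bonds change.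

Structures are not part of the comparison: reactants and products are those optimised at B3LYP-D3(BJ)/def2-SVP for both levels; for both members the reaction energy is taken between the separate, relaxed molecules of the two sides, right-hand side less left-hand side; which member has the lower, that is the more negative, reaction energy is said only for differences above 1.0 kcal/mol; gas phase and electronic energy are common to the four reaction energies.

The cyclobutyl member's reaction energy at M06-2X/def2-TZVP amounts to -24.2 kcal/mol, the hydrogen member's to -26.1 kcal/mol; the difference comes to 1.9 kcal/mol, and the lower value belongs to the hydrogen member.

At ωB97M-V/def2-TZVP the cyclobutyl member shows a reaction energy of -26.5 kcal/mol, the hydrogen member one of -27.8 kcal/mol; the hydrogen member's reaction energy is the lower of the two, by 1.3 kcal/mol.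

On paper, the hydrogen member's reaction forwards and the cyclobutyl member's backwards add up to an exchange, whose energy is the hydrogen member's reaction energy less the cyclobutyl member's.

The cyclobutyl member's reaction energy shifts by -2.3 kcal/mol between M06-2X/def2-TZVP and ωB97M-V/def2-TZVP; the hydrogen member's shifts by -1.7 kcal/mol; that takes the difference from -1.9 kcal/mol to -1.3 kcal/mol: a change of 0.6 kcal/mol.

In this class, where 319 pairs of 277 reactions are counted, one reaction energy shifts by 2.9 kcal/mol and a pair's difference by 0.3 kcal/mol (median sizes); in eight pairs out of ten the difference changes by 0.7 kcal/mol at most; ranking is possible at M06-2X/def2-TZVP for 234 pairs: at ωB97M-V/def2-TZVP the ranking comes out the same in 206, opposite in none, too close to call in 28; this pair is one of the pairs counted for the class.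

For one more pair from the class, no correction is applied: the difference at M06-2X/def2-TZVP is taken over at ωB97M-V/def2-TZVP, and eight times out of ten that misses by 0.7 kcal/mol or less; the lower member stays the lower in 206 of 234 pairs that can be ranked; single reaction energies are shifted at least twice as much, 2.9 kcal/mol against 0.3 kcal/mol in the median; the accuracy of either level is not what these counts test.

This pair's own difference changes by 0.6 kcal/mol between the two settings, within the rule's 0.7 kcal/mol; the ranking is the same both times: the hydrogen member lies lower at M06-2X/def2-TZVP and at ωB97M-V/def2-TZVP.

How often such an estimate holds was counted on some computed cases of the class; for further cases it may hold less often.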